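`FC(F)(F)[C:1]#[N+:5][O-:6].C/[CH:2]=[CH:3]\CO`

Bonds to sort out. C1-C3 forms and O6-C2 forms. Those are the two new bonds. I read the rest off the drawings. The nitrile oxide is `FC(F)(F)[C:1]#[N+:5][O-:6]`, with a trifluoromethyl group on C1 and the formal charges on N5 and O6. The alkene is `C/[CH:2]=[CH:3]\CO`, with a methyl group on C2 and a hydroxymethyl group on C3. The triple bond C1-N5 drops to a double bond. The double bond C3-C2 drops to a single bond. What results is `C[C@H:2]1[O:6][N:5]=[C:1](C(F)(F)F)[C@H:3]1CO`, a five-membered ring as drawn. At the saddle point the reacting atoms form a ring of five atoms: C1, N5, O6, C2 and C3.

Now I need energies, and a convention for them. Here barriers are counted from the separated molecules; unless something else is named they are given in electronic energy, in the gas phase, at B3LYP-D3(BJ)/def2-SVP. That level is also the one at which the saddle point and the minima on both sides were optimised. Every other level is a single point on those geometries.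

What is open? How high is the barrier at the geometry's own level? What does going to each of the two other levels do to it, which way and by how much?

I take the shifts at the outset, one level and then the next. Set against B3LYP-D3(BJ)/def2-SVP, M06-2X/6-31G(d)//B3LYP-D3(BJ)/def2-SVP raises the barrier, counted from the separated molecules, by 2.9 kcal/mol, both in electronic energy in the gas phase. Then the third level. Set against B3LYP-D3(BJ)/def2-SVP, ωB97X-D/def2-SVP//B3LYP-D3(BJ)/def2-SVP raises the barrier, counted from the separated molecules, by 3.8 kcal/mol, both in electronic energy in the gas phase.

Now the barriers themselves, in the same order of levels. In the calculation, on the geometries optimised at B3LYP-D3(BJ)/def2-SVP, the saddle point's and those of the minima on both sides, the barrier in electronic energy above the separated molecules in the gas phase comes to 5.9 kcal/mol at B3LYP-D3(BJ)/def2-SVP, 8.8 kcal/mol at M06-2X/6-31G(d) and 9.6 kcal/mol at ωB97X-D/def2-SVP.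

The reaction energies get their own paragraph. For the geometry's own level the calculation finds a -52.4 kcal/mol reaction energy in electronic energy between the separate, relaxed molecules of the two sides at B3LYP-D3(BJ)/def2-SVP in the gas phase. The second level in my order has a -64.3 kcal/mol reaction energy in electronic energy between the separate, relaxed molecules of the two sides at M06-2X/6-31G(d)//B3LYP-D3(BJ)/def2-SVP in the gas phase. The third comes out with a -59.3 kcal/mol reaction energy in electronic energy between the separate, relaxed molecules of the two sides at ωB97X-D/def2-SVP//B3LYP-D3(BJ)/def2-SVP in the gas phase.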